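`c1ccc([N+:3](=[CH2:1])[O-:5])cc1.COC[C:7]#[N:8]`

The ring to keep in view has five atoms, C1, N3, O5, C7 and N8, and the reaction as drawn is `c1ccc([N+:3](=[CH2:1])[O-:5])cc1.COC[C:7]#[N:8]>>COC[C:7]1=[N:8][CH2:1][N:3](c2ccccc2)[O:5]1`. The step drawn here, read from left to right, is a 1,3-dipolar cycloaddition of a nitrone to a nitrile. Reading the left side: `[CH2:1]=[N+:3]([O-:5])c1ccccc1` carries a phenyl ring on N3, a methylene end at C1 and a formally negative oxygen O5, with the formal positive charge on N3. The partner `COC[C:7]#[N:8]` is a nitrile, its carbon C7 bearing a methoxymethyl group and its nitrogen N8 standing at the end of the triple bond. Two bonds form: C1-N8 closes one side of the ring and O5-C7 closes the other. C1-N3 drops to a single bond, and N8-C7 ends as a double bond. The product `COC[C:7]1=[N:8][CH2:1][N:3](c2ccccc2)[O:5]1` has a five-membered ring, with the phenyl ring on N3 and the methoxymethyl group on C7 outside it.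

Note to self: this is one saddle point, and its barrier can be quoted as several numbers. How high is it? Counted from where? What happens to the number on another level of theory, or in a continuum medium?

Convention for these notes: energies are given in electronic energy at ωB97M-V/def2-TZVP//B3LYP-D3(BJ)/def2-SVP in the gas phase, unless something else is named, and a barrier is counted from the separated molecules. For the saddle point the calculation gives a barrier in electronic energy above the separated molecules at ωB97M-V/def2-TZVP//B3LYP-D3(BJ)/def2-SVP in the gas phase that comes to 8.2 kcal/mol. The two partners also form a complex at the reactant end of the path, and that minimum is a zero of its own. The same saddle point has a barrier in electronic energy above the complex of the two partners at ωB97M-V/def2-TZVP//B3LYP-D3(BJ)/def2-SVP in the gas phase that comes to 16.0 kcal/mol.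

Now the gap between the two zeros. Counted from the complex of the two partners the barrier in electronic energy at B3LYP-D3(BJ)/def2-SVP in the gas phase is 9.1 kcal/mol higher than counted from the separated molecules. Keep basis-set superposition in mind: with a double-zeta basis, partners that sit close use each other's basis functions, so the complex and the saddle point both come out a few kcal/mol too low relative to the separated molecules.

Next comes the level of theory, on unchanged geometries. With the saddle point and the minima on both sides kept as optimised at B3LYP-D3(BJ)/def2-SVP, the barrier in electronic energy above the separated molecules in the gas phase comes to 4.3 kcal/mol at B3LYP-D3(BJ)/def2-SVP, 8.1 kcal/mol at M06-2X/6-311+G(d,p), 5.9 kcal/mol at PBE0-D3(BJ)/def2-TZVP, 6.5 kcal/mol at ωB97X-D/def2-SVP and 8.2 kcal/mol at ωB97M-V/def2-TZVP. Each shift is then taken against the level of the geometry. First, in electronic energy in the gas phase, the change from B3LYP-D3(BJ)/def2-SVP to M06-2X/6-311+G(d,p)//B3LYP-D3(BJ)/def2-SVP raises the barrier, counted from the separated molecules, by 3.8 kcal/mol. Then, in electronic energy in the gas phase, the change from B3LYP-D3(BJ)/def2-SVP to PBE0-D3(BJ)/def2-TZVP//B3LYP-D3(BJ)/def2-SVP raises the barrier, counted from the separated molecules, by 1.6 kcal/mol. In the same way, in electronic energy in the gas phase, the change from B3LYP-D3(BJ)/def2-SVP to ωB97X-D/def2-SVP//B3LYP-D3(BJ)/def2-SVP raises the barrier, counted from the separated molecules, by 2.2 kcal/mol.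

The medium comes last, in four versions. Going from the gas phase to a conductor-like polarizable continuum model of acetonitrile at B3LYP-D3(BJ)/def2-SVP, in electronic energy, raises the barrier, counted from the separated molecules, by 4.1 kcal/mol, and going from the gas phase to the SMD (solvation model based on density) continuum model of acetonitrile at B3LYP-D3(BJ)/def2-SVP, in electronic energy, raises the barrier, counted from the separated molecules, by 3.0 kcal/mol. Likewise, going from the gas phase to a conductor-like polarizable continuum model of toluene at B3LYP-D3(BJ)/def2-SVP, in electronic energy, raises the barrier, counted from the separated molecules, by 2.2 kcal/mol, and going from the gas phase to the SMD (solvation model based on density) continuum model of toluene at B3LYP-D3(BJ)/def2-SVP, in electronic energy, raises the barrier, counted from the separated molecules, by 1.6 kcal/mol.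

Where does the step lead? The step has a reaction energy in electronic energy between the minima at the two ends of the path at ωB97M-V/def2-TZVP//B3LYP-D3(BJ)/def2-SVP in the gas phase that comes to -23.1 kcal/mol. The path has a reaction energy in electronic energy between the minima at the two ends of the path at B3LYP-D3(BJ)/def2-SVP in the gas phase that comes to -22.0 kcal/mol.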